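`C[SiH:3](C)[CH2:2]/[CH:8]=[CH:4]/C(=O)C(F)(F)F>>C[SiH:3](C)[C@H:4](C(=O)C(F)(F)F)[CH:8]=[CH2:2]`

`CC(C)(C)/[CH:4]=[CH:8]/[CH2:2][SiH:3](C)C>>CC(C)(C)[C@H:4]([SiH:3](C)C)[CH:8]=[CH2:2]`

The two reactions drawn here belong to one class: read from left to right, each is a 1,3-silyl shift of an allylsilane.

One group is swapped between the two starting materials, and it sits on C4. The trifluoroacetyl member carries a trifluoroacetyl group there, a ketone carbonyl that also bears a trifluoromethyl group. The tert-butyl member carries a tert-butyl group there, a carbon with three methyl groups. The rest of each molecule is the same. A dimethylsilyl group, with Si3 holding two methyl groups and one hydrogen, is attached to the methylene carbon C2. C2 is joined to C8, and C8 is joined to C4 by a double bond. In both reactions, Si3-C4 forms and Si3-C2 breaks. C2-C8 rises to a double bond, and C8-C4 drops to a single bond. The swapped group therefore sits directly on a reacting atom, one that gains a bond. Each product is again an allylsilane. It has a vinyl group made up of C8 and its methylene end C2, and that vinyl group is attached to C4. C4 now holds four different substituents: one hydrogen, the dimethylsilyl group, the vinyl group and the swapped group.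

For either member a barrier is the height above the reactant at its lowest located minimum; the numbers compared are electronic energies in the gas phase; no lower barrier is named where the two lie within 1.0 kcal/mol; each structure is the one optimised at B3LYP-D3(BJ)/def2-SVP, whatever the level of its energy.

For the trifluoroacetyl member the barrier at B3LYP-D3(BJ)/def2-SVP is 39.3 kcal/mol, for the tert-butyl member it is 52.1 kcal/mol; between the two lies a gap of 12.8 kcal/mol, the trifluoroacetyl member being the lower.

The barriers at ωB97M-V/def2-TZVP are 39.3 kcal/mol for the trifluoroacetyl member and 49.9 kcal/mol for the tert-butyl member; the gap is 10.6 kcal/mol, and the lower barrier is the trifluoroacetyl member's.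

Set against B3LYP-D3(BJ)/def2-SVP, ωB97M-V/def2-TZVP moves the trifluoroacetyl member's barrier by 0.0 kcal/mol and the tert-butyl member's by -2.2 kcal/mol; with its sign, as the tert-butyl member's barrier less the trifluoroacetyl member's, the gap reads +12.8 kcal/mol and then +10.6 kcal/mol: a move of 2.2 kcal/mol.

With 257 pairs of 198 reactions of this class counted, the same change of level moves a barrier by 0.8 kcal/mol in the median and a pair's gap by 0.5 kcal/mol, sizes without sign; eight of ten gaps move by 1.5 kcal/mol or less; the order that is called at B3LYP-D3(BJ)/def2-SVP, in 166 pairs, stands at ωB97M-V/def2-TZVP in 142, is turned round in none and is too close to call in 24; the class's count takes in this pair too.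

When a further pair of the class is taken up, take the gap at B3LYP-D3(BJ)/def2-SVP as the estimate of the gap at ωB97M-V/def2-TZVP, usually to within 1.5 kcal/mol; the barriers themselves move somewhat further: 0.8 kcal/mol in the median against 0.5 kcal/mol, less than twice as far; these numbers leave aside how near either level comes to the truth.

Worked on this pair: a move of 2.2 kcal/mol, beyond the allowance of 1.5 kcal/mol; and the order stands: the lower barrier is the trifluoroacetyl member's at B3LYP-D3(BJ)/def2-SVP and at ωB97M-V/def2-TZVP.

How often such an estimate holds was counted on some computed cases of the class; for further cases it may hold less often.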